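`CC(=O)[N-:1][N+:6](C)=[CH2:2].C1CC1[CH:7]=[CH2:3]>>CC(=O)[N:1]1[N:6](C)[CH2:2][C@@H:7](C2CC2)[CH2:3]1`

`CC(=O)[N-:1][N+:6](C)=[CH2:2].COC[CH:7]=[CH2:3]>>COC[C@@H:7]1[CH2:2][N:6](C)[N:1](C(C)=O)[CH2:3]1`

The two reactions shown share their class: either one, taken from left to right as drawn, is a 1,3-dipolar cycloaddition of an azomethine imine to an alkene.

Both the cyclopropyl member and the methoxymethyl member start from the same dipole, `[CH2:2]=[N+:6](C)[N-:1]C(C)=O`. In it, N1 carries the acetyl group and a formal minus charge, N6 carries a methyl group and a formal plus charge, and N6 is double-bonded to the methylene carbon C2. Its partner on the left-hand side is an alkene: C3 is the methylene end of the double bond, and C7 is the carbon that holds the substituent. On the right-hand side of each reaction stands one neutral molecule with a five-membered ring of two nitrogens and three carbons. Two new bonds close that ring: C2-C7 forms and N1-C3 forms. C2-N6 drops to a single bond, and C7-C3 drops to a single bond. The formal charges on N1 and N6 are gone.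

The one group that is changed sits on C7, an atom whose bonds change, on both sides of the reaction. In the cyclopropyl member, a ring carbon of the group is bound directly to C7. In the methoxymethyl member, a methylene carbon is bound to C7, with the oxygen one atom further off and its methyl group beyond that. On the right-hand side, C7 is a ring carbon next to C2 and C3, and the group hangs on it as a side chain.

In the solvent model no structure is relaxed again: reactants and products stand as optimised in the gas phase; the four reaction energies are electronic energies, computed at B3LYP-D3(BJ)/def2-SVP; a reaction energy is, for both members, the difference between the separate, relaxed molecules of the two sides, left-hand side subtracted from right-hand side; lower means more negative or less positive, and a lower member is named only where the two differ by more than 1.0 kcal/mol.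

The cyclopropyl member's reaction energy in the gas phase amounts to -46.3 kcal/mol, the methoxymethyl member's to -49.8 kcal/mol; the two differ by 3.5 kcal/mol, with the methoxymethyl member the lower.

In a conductor-like polarizable continuum model of acetonitrile the reaction energy of the cyclopropyl member is -43.5 kcal/mol and that of the methoxymethyl member -46.0 kcal/mol; the two differ by 2.5 kcal/mol, with the methoxymethyl member the lower.

The difference, the methoxymethyl member's reaction energy less the cyclopropyl member's, is what a formal exchange would cost or give: the methoxymethyl member's reaction forwards together with the cyclopropyl member's backwards.

From the gas phase to the conductor-like model of acetonitrile, +2.8 kcal/mol is the shift of the cyclopropyl member's reaction energy and +3.8 kcal/mol that of the methoxymethyl member's; the difference reads -3.5 kcal/mol in the gas phase and -2.5 kcal/mol in the conductor-like model of acetonitrile and so changes by 1.0 kcal/mol.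

The count for this class covers 288 pairs built from 303 reactions: a reaction energy shifts by 5.5 kcal/mol in the median, a difference by 0.8 kcal/mol (sizes only); eight in ten differences change by 1.6 kcal/mol at most; 200 pairs can be ranked in the gas phase, and in the conductor-like model of acetonitrile the ranking is unchanged in 165, reversed in 3 and lost, as too close, in 32; the pairs counted for the class include this pair.

Looking ahead to the next pair of this class, the difference in the gas phase serves as the estimate in the conductor-like model of acetonitrile, to within 1.6 kcal/mol eight times out of ten; the lower member stays the lower in 165 of 200 pairs that can be ranked; a difference changes by 0.8 kcal/mol in the median, a reaction energy on its own shifts by 5.5 kcal/mol: at least twice as much; the 1.6 kcal/mol reflects how the differences scatter, not how accurate the continuum model is.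

In this pair the difference changes by 1.0 kcal/mol, within the rule's 1.6 kcal/mol; the ranking is the same both times: the methoxymethyl member lies lower in the gas phase and in the conductor-like model of acetonitrile.

How often such an estimate holds was counted on some computed cases of the class; for further cases it may hold less often.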